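Which groups sit on or next to the reacting atoms of `CC[C:8]1=[CH:9][C:2](=O)[C@@H:1]1[Si](C)(C)C>>CC/[C:8]([CH:9]=[C:2]=O)=[CH:1]\[Si](C)(C)C`? C1 carries a trimethylsilyl group and one hydrogen, and it is a stereocentre as drawn. C8 carries an ethyl group, C9 carries one hydrogen, and C2 carries the ketone oxygen.

As drawn, from left to right, this step is an electrocyclic ring opening of a cyclobutenone to a vinylketene.

What is each molecule? The reactant is a four-membered carbocycle with one ring double bond and one ketone. Its ring runs from C8 through C9, C2 and C1 back to C8, and the double bond lies between C8 and C9. The product is an open chain with two unsaturated units joined by one single bond: an alkene and a ketene.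

Which bonds change? C2-C1 breaks, and that opens the ring. C2-C9 rises to a double bond, which gives C2 two double bonds, one to C9 and one to oxygen. C8-C1 rises to a double bond. C9-C8 drops to a single bond.

What stands at the new alkene? C1 is now a trigonal carbon bearing the trimethylsilyl group and its hydrogen, and it is a stereocentre no longer. C8 bears the ethyl group and the ketene arm through C9. The double bond is drawn with a defined geometry, the trimethylsilyl group cis to the ethyl group.

Electronic energies in the gas phase are used throughout; by reaction energy is meant the difference between the reactant and the product, each at its lowest located minimum; both levels are run on one set of geometries, from B3LYP-D3(BJ)/def2-SVP.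

At B3LYP-D3(BJ)/def2-SVP this step's reaction energy is -0.1 kcal/mol; at B3LYP-D3(BJ)/def2-TZVP it is -2.9 kcal/mol; that is a shift of -2.8 kcal/mol.

Over 919 counted steps of this class, the shift has its median at -1.8 kcal/mol; -2.9 kcal/mol to -0.7 kcal/mol holds eight of ten; among those counted, this step lies inside that span.

On a further step of the class, the reaction energy at B3LYP-D3(BJ)/def2-TZVP is estimated as the one at B3LYP-D3(BJ)/def2-SVP less 1.8 kcal/mol; 1.1 kcal/mol is the margin, that span's farthest reach from its median; such a margin covers the move from one level to the other and says nothing of the error left at the second.

This step by the rule: -0.1 kcal/mol less 1.8 kcal/mol comes to -1.9 kcal/mol; the value computed at B3LYP-D3(BJ)/def2-TZVP is -2.9 kcal/mol, 1.0 kcal/mol away, inside the margin.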